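In the terminal alkyne `[CH:7]#[C:3]C(C)(C)CC`, C7 carries one hydrogen, and C3 is joined to a quaternary carbon that holds two methyl groups and an ethyl group. In the sulfenic acid `C[S:1][OH:9]`, S1 carries a methyl group and O9, and O9 carries the hydrogen H9. The reaction as drawn is `CCC(C)(C)[C:3]#[CH:7].C[S:1][OH:9]>>CCC(C)(C)/[CH:3]=[CH:7]/[S@:1](C)=[O:9]`. As drawn, from left to right, this step is a syn addition of a sulfenic acid to an alkyne over five centres, giving the vinyl sulfoxide. The five centres are C3, C7, S1, O9 and H9. Two bonds form and one breaks: O9-H9 breaks, H9 ends on C3 in the new C3-H9 bond, and the new C7-S1 bond joins sulfur to the terminal carbon. The two alkyne carbons thus take different partners, hydrogen at the carbon beside the quaternary centre and sulfur at the carbon that bears a hydrogen. In the product `CCC(C)(C)/[CH:3]=[CH:7]/[S@:1](C)=[O:9]`, C3-C7 is drawn as a double bond, with the quaternary carbon and S1 trans across it, and O9 is drawn doubly bonded to S1 as the sulfoxide oxygen. Electronic energies in the gas phase, barriers from the separated molecules; both levels on geometries from B3LYP-D3(BJ)/def2-SVP. From B3LYP-D3(BJ)/def2-SVP to ωB97M-V/def2-TZVP this step's barrier goes from 9.2 kcal/mol to 15.3 kcal/mol: by +6.1 kcal/mol. The moves of 338 steps computed alike in its class have the median +6.1 kcal/mol; eight of ten moves range from +5.4 kcal/mol to +6.8 kcal/mol: this step lies inside that span. What carries over to a next step computed alike is the barrier at B3LYP-D3(BJ)/def2-SVP plus the class's median, with an allowance of 0.7 kcal/mol, as an estimate of the barrier at ωB97M-V/def2-TZVP: for eight of ten or more of the counted steps the allowance was enough. Left as it stands, this step's 9.2 kcal/mol at B3LYP-D3(BJ)/def2-SVP lies 6.1 kcal/mol from its barrier at ωB97M-V/def2-TZVP; counting the median in, the sum is 15.3 kcal/mol, the distance 0.0 kcal/mol: within the allowance. This step belongs to the 338 steps counted.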